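`CC(C)(C)[N+:5]([B-:7](Cl)(Cl)[CH2:3][CH:9]=[CH2:1])=[CH2:2]`

What does replacing the tert-butyl group on N5 by a methoxymethyl group do to the step `CC(C)(C)[N+:5]([B-:7](Cl)(Cl)[CH2:3][CH:9]=[CH2:1])=[CH2:2]>>CC(C)(C)[N:5]([B:7](Cl)Cl)[CH2:2][CH2:1][CH:9]=[CH2:3]`, which then becomes `COC[N+:5]([B-:7](Cl)(Cl)[CH2:3][CH:9]=[CH2:1])=[CH2:2]>>COC[N:5]([B:7](Cl)Cl)[CH2:2][CH2:1][CH:9]=[CH2:3]`?

C1-C2 has to be made and C3-B7 has to be broken, in the same step. C1 is the terminal alkene carbon of the allyl chain on B7, and C2 is the methylene carbon doubly bonded to N5. Read along the drawn reactant, C1, C9, C3, B7, N5 and C2 make a chain whose two ends, C1 and C2, join. C1-C9 drops to a single bond, C9-C3 rises to a double bond and N5-C2 drops to a single bond. C3 is then the terminal alkene carbon of the new chain on C2. The reactant carries formal charges, plus on N5 and minus on B7, and the drawn product carries none.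

The varied group sits on N5. N5 is bonded directly to C2, which gains a bond, and to B7, which loses one. Does the barrier respond to this change, and by how much? Which bond then differs at the transition state, how evenly do the bonds change, and where does each step end?

Unless something else is named, an energy here is an electronic energy at ωB97M-V/def2-TZVP on geometries from B3LYP-D3(BJ)/def2-SVP in the gas phase and a barrier is counted from the reactant at its lowest located minimum. The members are compared by their boat transition states, and the chair ones are left out. In the calculation, from the tert-butyl member to the methoxymethyl member the barrier in electronic energy above the reactant at its lowest located minimum at ωB97M-V/def2-TZVP//B3LYP-D3(BJ)/def2-SVP in the gas phase goes down by 4.5 kcal/mol, from 21.1 kcal/mol to 16.6 kcal/mol.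

Now the two transition states. By bond order is meant the Wiberg bond order in the IAO basis, at B3LYP-D3(BJ)/def2-SVP. B7 is bonded to N5, and C3-B7 is the bond to ask about next. How far has it come? The share of its change in bond order that C3-B7 has made at the transition state of the methoxymethyl member, 35%, is smaller than that at the transition state of the tert-butyl member, 42%.

C2 is the other neighbour of N5, and it belongs to C1-C2. How far has that bond come? The two members are about the same in the mean share of their change in bond order that the two forming and breaking bonds have made and the share of its change in bond order that C1-C2 has made, all at the transition state.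

How evenly do C1-C2 and C3-B7 change in each member? The synchronicity at the transition state of the methoxymethyl member, 0.83, is smaller than that at the transition state of the tert-butyl member, 0.92. And where on the path does the saddle point stand? Here the transition state is central in both members.

Where does the step end? As computed, the reaction energy in electronic energy between the reactant and the product, each at its lowest located minimum at ωB97M-V/def2-TZVP//B3LYP-D3(BJ)/def2-SVP in the gas phase for the methoxymethyl member, -23.2 kcal/mol, is lower than that for the tert-butyl member, -18.3 kcal/mol.

A second pair of barriers closes the answer: in the calculation, the barrier in electronic energy above the reactant at its lowest located minimum at B3LYP-D3(BJ)/def2-SVP in the gas phase for the methoxymethyl member, 13.1 kcal/mol, is lower than that for the tert-butyl member, 16.1 kcal/mol.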